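`[H][H].[H]/[N:6]=[CH:2]/[C:7]#[C:5]O`

Two bonds have to be made, C5-Ha and N6-Hb, and one bond, Hb-Ha, has to be broken, when `[H][H]` adds across the ends of `[H]/N=C/C#CO`. The labelled equation is `[H][H].[H]/[N:6]=[CH:2]/[C:7]#[C:5]O>>O[CH:5]=[C:7]=[CH:2][NH2:6]`. In the unsaturated reactant N6 is doubly bonded to C2, C2 is singly bonded to C7, and C7 is triply bonded to C5, which carries the hydroxyl group. The two hydrogen atoms end up at the two termini of this four-atom chain, Hb on nitrogen and Ha on the oxygen-bearing carbon. The chain between them is redrawn in the same step. N6-C2 drops to a single bond. C2-C7 rises to a double bond. The triple bond C5-C7 drops to a double bond, which leaves C7 as the central carbon of two cumulated double bonds in `NC=C=CO`. At the saddle point the reacting atoms form a ring of six atoms: the four chain atoms and the two hydrogens.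

The saddle point and the minima on both sides of it were optimised at B3LYP-D3(BJ)/def2-SVP; every other level discussed below is a single point on those geometries. Two questions are open for this case. How high is the barrier at the level of the geometry? How does the number move when the energy is re-evaluated at each of the other three levels? As to conventions, what follows is electronic energy at B3LYP-D3(BJ)/def2-SVP in the gas phase wherever nothing else is named, with each barrier counted from the separated molecules.

With the structures held in this way, on the geometries optimised at B3LYP-D3(BJ)/def2-SVP, the saddle point's and those of the minima on both sides, the barrier in electronic energy above the separated molecules in the gas phase comes to 31.0 kcal/mol at B3LYP-D3(BJ)/def2-SVP, 34.0 kcal/mol at B3LYP/def2-SVP, 39.1 kcal/mol at M06-2X/def2-TZVP and 37.0 kcal/mol at ωB97M-V/def2-TZVP. These are four values for one saddle point, and the discussion here takes them as such, without ranking the levels.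

The shifts against the level of the geometry are taken in the same order. To begin with the level that keeps the same basis set, going from B3LYP-D3(BJ)/def2-SVP to B3LYP/def2-SVP//B3LYP-D3(BJ)/def2-SVP, in electronic energy in the gas phase, raises the barrier, counted from the separated molecules, by 3.0 kcal/mol. For the next level in the series, going from B3LYP-D3(BJ)/def2-SVP to M06-2X/def2-TZVP//B3LYP-D3(BJ)/def2-SVP, in electronic energy in the gas phase, raises the barrier, counted from the separated molecules, by 8.1 kcal/mol. For the remaining level, going from B3LYP-D3(BJ)/def2-SVP to ωB97M-V/def2-TZVP//B3LYP-D3(BJ)/def2-SVP, in electronic energy in the gas phase, raises the barrier, counted from the separated molecules, by 6.0 kcal/mol.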